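`CO[C:8](=[CH2:1])[O:6][CH2:2][C:3](c1ccccn1)=[CH2:4]`

A: The ring in which the bonds change has six atoms, C1, C8, O6, C2, C3 and C4, and all six stand in one open chain, `CO[C:8](=[CH2:1])[O:6][CH2:2][C:3](c1ccccn1)=[CH2:4]`.

B: Read the chain for me, end to end.

A: C1 is a methylene end, double-bonded to C8. C8 also carries the methoxy group and O6. O6 links on to C2, a methylene group, and C2 is joined to C3. C3 bears the pyridine ring and a double bond to C4, the second methylene end.

B: Both ends of the chain are carbons with a double bond. What joins them?

A: The reaction as drawn is `CO[C:8](=[CH2:1])[O:6][CH2:2][C:3](c1ccccn1)=[CH2:4]>>CO[C:8]([CH2:1][CH2:4][C:3](c1ccccn1)=[CH2:2])=[O:6]`. C1-C4 forms and O6-C2 breaks.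

B: And the double bonds?

A: Read them off the product, `[CH2:2]=[C:3]([CH2:4][CH2:1][C:8](=[O:6])OC)c1ccccn1`. C8-O6 rises to a double bond and C1-C8 drops to a single bond, leaving an ester group at C8 with its methoxy group in place. On the other side C2-C3 rises to a double bond and C3-C4 drops to a single bond, leaving C2 as the new methylene end on C3, beside the pyridine ring.

B: And C1 and C4, as a pair of methylene groups, now link C8 to C3. Then where is the fork? Both paths start from this chain and end at this product, with these bonds.

A: The fork is in the shape of the ring. On the chair path the six atoms lie at the saddle point roughly as in the chair form of cyclohexane, on the boat path roughly as in its boat form.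

B: Then three things are open. How far apart are C1 and C4 at each saddle point, how long is O6-C2 there, and what barrier does each path show from the shared reactant?

A: Take the chair path. Its saddle point has C1-C4 at 2.32 Å and O6-C2 at 1.75 Å at the chair transition state.

B: And the boat path?

A: Its saddle point has C1-C4 at 2.35 Å and O6-C2 at 1.77 Å at the boat transition state.

B: Where on the path do those structures stand?

A: For what comes, by bond order is meant the Wiberg bond order in the IAO basis, by charge the IAO charge, at B3LYP-D3(BJ)/def2-SVP. As to position, the transition state is early in both paths.

B: Now the heights, from the one reactant both paths share.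

A: Here, unless something else is named, barriers are counted from the reactant at its lowest located minimum and given in electronic energy, in the gas phase, at ωB97M-V/def2-TZVP//B3LYP-D3(BJ)/def2-SVP. In the calculation, from the chair path to the boat path the barrier in electronic energy above the reactant at its lowest located minimum at ωB97M-V/def2-TZVP//B3LYP-D3(BJ)/def2-SVP in the gas phase goes up by 2.3 kcal/mol, from 22.2 kcal/mol to 24.5 kcal/mol.

B: What verdict stands on that?

A: The chair path is favoured over the boat path, of the paths computed.

B: Set the two saddle points side by side. What do the distances and charges give?

A: The two paths are about the same in the O6-C2 distance, the charge on O6, the charge on C2 and the charge on C4, all at the transition state.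

B: That leaves C1, one end of the bond being made.

A: The charge on C1 at the chair transition state, -0.35 e, is more positive than that at the boat transition state, -0.38 e.

B: And the whole reaction, from chain to product?

A: The reaction energy in electronic energy between the reactant and the product, each at its lowest located minimum at ωB97M-V/def2-TZVP//B3LYP-D3(BJ)/def2-SVP in the gas phase on the chair path, -37.7 kcal/mol, and that on the boat path, -37.3 kcal/mol, are about the same.

B: One last look: the barriers at the level of the geometries.

A: The barrier in electronic energy above the reactant at its lowest located minimum at B3LYP-D3(BJ)/def2-SVP in the gas phase on the chair path, 18.8 kcal/mol, and that on the boat path, 19.0 kcal/mol, are about the same.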